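The question is how high the barrier of the step `COC(=O)[N:3]=[N+:9]=[N-:7].C[C:8]#[C:6]C1CCCC1>>COC(=O)[n:3]1[n:9][n:7][c:8](C)[c:6]1C1CCCC1` stands and what its transition state looks like. The forecaster could see the structures, the bonds that change, the level, the medium and the question; it could see no number of the calculation. The step drawn here, read from left to right, is a 1,3-dipolar cycloaddition of an azide to an alkyne. Partner A is `COC(=O)[N:3]=[N+:9]=[N-:7]`, which bears N3, N7 and N9, and partner B is `C[C:8]#[C:6]C1CCCC1`, which bears C6 and C8.

The structures can be read directly. N3 carries the ester group and is bonded to N9, and N9 is bonded to the terminal nitrogen N7. C6 carries the cyclopentyl ring, C8 carries the methyl group, and a triple bond joins these two carbons. Two new bonds must form, N3-C6 and N7-C8. In the drawn product, the three nitrogens and the two carbons make up a five-membered ring.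

The forecaster reasoned that the ester group on N3 would withdraw electron density from the azide. It thought that the electrophilic character would lie mainly on N7. With only a methyl group and a cyclopentyl ring on it, the alkyne should be mildly electron-rich and unactivated. Donation from the alkyne into the azide should then dominate, with N7 reaching toward C8. The cyclopentyl ring on C6 would stand next to the ester-bearing N3, and the forecaster expected that to hold N3-C6 back. N7-C8 should therefore be clearly shorter than N3-C6 at the transition state.

The forecaster argued that the internal alkyne would have to bend and that the azide would have to give up its linear shape. It assumed that little electronic bias would be there to compensate. It thought that the ester group would ease the climb somewhat, but it reasoned that the two substituents on the alkyne would push the climb back up. Both forming bonds were expected to be stretched beyond their final lengths, and the forecaster concluded that the saddle point would stand midway along the path.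

Now to the calculation, which locates a saddle point with a single imaginary frequency of 324i cm-1. Along the path the bonds change in one stage. For the energies, unless the sentence names something else, read every energy as electronic energy at B3LYP-D3(BJ)/def2-TZVP on geometries from B3LYP-D3(BJ)/def2-SVP in the gas phase and every barrier as measured from the separated molecules. The calculation yields a barrier that comes to 12.6 kcal/mol above the separated molecules, in electronic energy at B3LYP-D3(BJ)/def2-SVP in the gas phase. For the same saddle point it also gives a barrier that comes to 16.6 kcal/mol above the separated molecules, in electronic energy at B3LYP-D3(BJ)/def2-TZVP//B3LYP-D3(BJ)/def2-SVP in the gas phase. The blind forecast of 26.0 kcal/mol for the barrier in electronic energy above the separated molecules at B3LYP-D3(BJ)/def2-TZVP//B3LYP-D3(BJ)/def2-SVP in the gas phase proved 9.4 kcal/mol too high.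

Reshaping the two partners costs energy: the electronic distortion energy of partner A at B3LYP-D3(BJ)/def2-SVP in the gas phase, 22.4 kcal/mol, is larger than that of partner B, 9.0 kcal/mol. Once distorted, the partners meet with an electronic interaction energy of -18.9 kcal/mol between the two distorted partners at the transition state at B3LYP-D3(BJ)/def2-SVP in the gas phase. For the orbitals of the two partners, the gap from the HOMO of partner A to the LUMO of partner B at B3LYP-D3(BJ)/def2-SVP, 9.4 eV, is larger than the gap from the HOMO of partner B to the LUMO of partner A at B3LYP-D3(BJ)/def2-SVP, 5.2 eV. From the two molecules to the ring, the step has a -57.2 kcal/mol reaction energy between the separate, relaxed molecules of the two sides, in electronic energy at B3LYP-D3(BJ)/def2-TZVP//B3LYP-D3(BJ)/def2-SVP in the gas phase.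

The geometry of the saddle point comes next. The optimised structure has an N3-C6 distance of 2.31 Å at the transition state. The forecast of 2.35 Å for N3-C6 proved 0.04 Å too long, which counts as a hit. The other new bond shows an N7-C8 distance of 2.11 Å. The forecast of 2.15 Å for N7-C8 proved 0.04 Å too long, which counts as a hit. Set side by side, N7-C8 at the transition state, 2.11 Å, is shorter than N3-C6, 2.31 Å. The ring closes at the far end of the path with an N3-C6 distance of 1.39 Å at the product end of the path and an N7-C8 distance of 1.38 Å.

The electronic structure of the saddle point remains. Here, by bond order is meant the Wiberg bond order in the IAO basis, by charge the IAO charge, at B3LYP-D3(BJ)/def2-SVP. The bond order of N3-C6 at the transition state, 0.22, is smaller than that of N7-C8, 0.32. Within the azide and the alkyne, the calculation has an N9-N7 bond order of 2.15 at the transition state and a C6-C8 bond order of 2.44. Between the partners, partner A has taken up 0.14 e of charge at the transition state, and partner B has given up 0.14 e of charge at the transition state. N3-C6 stands at 19% of its change in bond order at the transition state, and N7-C8 stands at 25% of its change in bond order. On average the two forming bonds stand at 22% of their change in bond order. The blind forecast that the transition state would be central does not hold: the saddle point is early.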